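In `CC(=O)[C:2]#[CH:3].C[S:6][OH:4]>>CC(=O)/[CH:2]=[CH:3]/[S@@:6](C)=[O:4]`, the bonds to be made are C2-H4 and C3-S6, and the bond to be broken is O4-H4. On the left, C2 carries the acetyl group and C3 is the alkyne end with its own hydrogen; S6 carries a methyl group and O4, and O4 carries H4. On the right, the former H4 is bonded to C2, S6 is joined to C3 and keeps O4 and its methyl group, and C2-C3 and S6-O4 are now drawn as double bonds. The step drawn here, read from left to right, is a syn addition of a sulfenic acid to an alkyne over five centres, giving the vinyl sulfoxide.

How high is the saddle point between these structures, and what happens to that height when the kind of energy quoted is changed? As a convention, energies are given in electronic energy at ωB97M-V/def2-TZVP//B3LYP-D3(BJ)/def2-SVP in the gas phase and a barrier is counted from the separated molecules, unless something else is named. Counted this way, the step has a 7.1 kcal/mol barrier at ωB97M-V/def2-TZVP//B3LYP-D3(BJ)/def2-SVP in the gas phase, in electronic energy, above the separated molecules.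

The first term to bring in is zero-point energy, and the step then has a 7.1 kcal/mol barrier at ωB97M-V/def2-TZVP//B3LYP-D3(BJ)/def2-SVP in the gas phase, in electronic energy with zero-point energy, above the separated molecules. At B3LYP-D3(BJ)/def2-SVP in the gas phase, electronic energy with zero-point energy in place of electronic energy moves the barrier, counted from the separated molecules, by 0.0 kcal/mol: the two values count as about the same. Enthalpy comes next, with a 6.3 kcal/mol barrier at ωB97M-V/def2-TZVP//B3LYP-D3(BJ)/def2-SVP in the gas phase, in enthalpy, above the separated molecules. At B3LYP-D3(BJ)/def2-SVP in the gas phase, enthalpy in place of electronic energy moves the barrier, counted from the separated molecules, by 0.8 kcal/mol: the two values count as about the same.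

What does free energy do to the picture? The calculation places the step at an 18.9 kcal/mol barrier at ωB97M-V/def2-TZVP//B3LYP-D3(BJ)/def2-SVP in the gas phase, in free energy (harmonic, 1 atm), above the separated molecules. At B3LYP-D3(BJ)/def2-SVP in the gas phase, free energy (harmonic, 1 atm) in place of electronic energy raises the barrier, counted from the separated molecules, by 11.8 kcal/mol.

The treatment of low modes after Grimme gives each vibration an entropy between that of a harmonic oscillator and that of a free rotor, closer to the rotor the softer the vibration, while zero-point energy and enthalpy stay harmonic. Treated in this way, the step has a 19.7 kcal/mol barrier at ωB97M-V/def2-TZVP//B3LYP-D3(BJ)/def2-SVP in the gas phase, in free energy (low modes after Grimme, 1 atm), above the separated molecules. At B3LYP-D3(BJ)/def2-SVP in the gas phase, free energy (low modes after Grimme, 1 atm) in place of electronic energy raises the barrier, counted from the separated molecules, by 12.6 kcal/mol.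

One choice remains, the standard state. The harmonic treatment at the other standard state gives a 17.0 kcal/mol barrier at ωB97M-V/def2-TZVP//B3LYP-D3(BJ)/def2-SVP in the gas phase, in free energy (harmonic, 1 M), above the separated molecules. Low modes after Grimme at that standard state give a 17.8 kcal/mol barrier at ωB97M-V/def2-TZVP//B3LYP-D3(BJ)/def2-SVP in the gas phase, in free energy (low modes after Grimme, 1 M), above the separated molecules.

What lies at the end of the path, at the vinyl sulfoxide `CC(=O)/C=C/[S@@](C)=O`? The step has a -29.9 kcal/mol reaction energy at ωB97M-V/def2-TZVP//B3LYP-D3(BJ)/def2-SVP in the gas phase, in electronic energy, between the minima at the two ends of the path. The calculation also finds a -21.6 kcal/mol reaction energy at B3LYP-D3(BJ)/def2-SVP in the gas phase, in electronic energy, between the minima at the two ends of the path.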